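`O=C([C@H]1CNC[C@@H](CN/[N:8]=[CH:3]/[c:7]2[s:11]c[cH:12][c:5]2-[c:4]2[c:13](ccc[cH:10]2)[Cl:6])C1)O`

The groups beside the bond C5-C4 are a chlorine on the phenyl ring and, on the thiophene, the carbon C3 of a chain that runs through N8 to a piperidine ring bearing a carboxylic acid.

`O=C([C@H]1CNC[C@@H](CN/[N:8]=[CH:3]/[c:7]2[s:11]c[cH:12][c:5]2-[c:4]2[c:13](ccc[cH:10]2)[Cl:6])C1)O`

Next to the axis, C12 bears a hydrogen, C7 bears an alkene or imine carbon, C10 bears a hydrogen and C13 bears a chlorine. The ring sulfur, S11, is bonded to C7 and lies away from the moving bond. No bond forms or breaks: this is a rotation about the bond linking two aromatic rings, through the flat form. In the flat form C7 lines up with C10, and C12 with C13. A neural network potential named OrbMol v2 provided both geometries and energies.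

Before any number was in hand, the forecaster looked first at the crowded flanks, the chlorine on C13 and the imine-bearing C7, and judged that in this passage they pointed away from each other, making it the easier of the available planar routes. A pair of separate contacts then had to be tolerated, the chlorine against H12 on C12 and H10 on C10 against C3 and its H3. The forecaster reasoned that the wider exterior angles of the thiophene splayed C7 and C12 away from the phenyl ring, leaving these contacts milder than in a comparable biphenyl. Further relief was taken to come from opening the angles at C5 and C4, bending the chlorine aside and tilting the imine, while regained conjugation between the rings was counted as a small offset. The distant acid ring and its chain were set aside as spectators. For the start, the forecaster reasoned that the flanks forced a strong twist short of a right angle, as some conjugation stayed favourable, and the barrier was judged to be of middling height.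

The calculation followed a single turn of the phenyl ring against the thiophene, from the start through the saddle point to the end. Counting starts at the starting form, with gas-phase electronic energy. The calculation returns a 12.6 kcal/mol barrier. The barrier rests on a single starting conformer. The guess for the barrier, 7.0 kcal/mol, proved 5.6 kcal/mol too low. For the balance of the whole turn, end minus start is 0.0 kcal/mol, too little to call one the lower.

The geometry along the path comes next. The angle between the two ring planes moves from about 60° through 6° at the saddle to about 60°. The forecast of 60° for the twist at the start met the computed value. The torsion C7-C5-C4-C13 measures 172° at the saddle point. The contacts between the rings follow. At the saddle point, where C7 meets C10, H3···H10 is down to 1.97 Å. Where C12 passes C13, the nearest approach is H12···Cl6 at 2.35 Å. The atoms at the moving bond also take part. C5-C4 is 1.48 Å at the start, 1.49 Å in the transition state and 1.48 Å at the end. The angle C5-C4-C10 goes from 120° through 119° at the saddle to 120°. Beyond the rings, the group joined through C3-C7 turns as well. The potential mimics ωB97M-V with def2-TZVPD. All of these figures belong to a single route around the bond. The passage with C7 facing C13 was not computed.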